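The forecaster's first thought on seeing `CN[CH:2]([OH:4])[CH:7](C)C` and `[NH:5]=[CH2:6]` was that a saturated carbon would have to be handed from one carbon to another. The forecaster reasoned that the migrating carbon has no allyl pi system to carry it. It would therefore have to keep partial bonds to both of its carbon neighbours at once, and the forecaster judged that costly. The forecaster expected the price to exceed that of an ordinary ene-type hydrogen transfer.

Against this, the forecaster thought that the lone pair of the methylamino nitrogen would stabilise the developing carbonyl group. It reasoned that a basic imine nitrogen could take up the proton readily and so help to push the isopropyl group out. The forecaster also argued that a secondary carbon should make a poor carbanion. From these opposing points it guessed a barrier for the step.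

On geometry, the forecaster expected the breaking carbon-carbon bond to be stretched, and the forming one was expected to be somewhat longer. The forecaster judged that both would be about equally partial, so it expected a central transition state. It reasoned further that an amide carbonyl and a new carbon-carbon sigma bond in place of a carbon-nitrogen pi bond should release energy, which in the forecaster's view argued against a late one.

What can be read off the drawings alone? The whole step is `CN[CH:2]([OH:4])[CH:7](C)C.[NH:5]=[CH2:6]>>CN[CH:2]=[O:4].C[CH:7](C)[CH2:6][NH2:5]`. C7-C6 forms and N5-H4 forms. C7-C2 breaks and H4-O4 breaks. The products are `CN[CH:2]=[O:4]` and `C[CH:7](C)[CH2:6][NH2:5]`. At the saddle point the reacting atoms C2, O4, H4, N5, C6 and C7 make a ring of six atoms.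

Bond orders (Wiberg, IAO basis) and IAO charges are ours, at B3LYP-D3(BJ)/def2-SVP on the geometries of the RGD1 data set. The saddle point and the energies are that set's own: electronic energies at B3LYP-D3/TZVP in the gas phase, each side as the set optimised it, each molecule on its own. The set assigned the saddle point to this reaction with a trained classifier, and it reports no path followed from it at a DFT level.

What has to be known before anything else is where C7 stands between its two carbon partners. The optimised saddle point has C7-C2 at 2.39 Å at the transition state. On this breaking bond: the forecast of 2.20 Å for C7-C2 is 0.19 Å shorter than the calculated value. How far off is the other partner? The same structure shows C7-C6 at 2.52 Å. The forecast of 2.35 Å for C7-C6 is 0.17 Å shorter than the calculated value.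

And where is the hydrogen? The calculation places H4-O4 at 1.13 Å and N5-H4 at 1.35 Å.

Lengths alone do not say how much bonding remains, so the bond orders are the next thing to ask for. For the two bonds that break, the bond order of C7-C2 at the transition state, 0.36, is smaller than that of H4-O4, 0.50. For the two that form, the bond order of N5-H4 at the transition state, 0.38, is larger than that of C7-C6, 0.26. The two bonds that only change their order appear as C2-O4 with a bond order of 1.29 at the transition state and C6-N5 with a bond order of 1.67.

How far has each bond come, as a share of its own change? At C7, C7-C2 has made 61% of its change in bond order, and C7-C6 has made 26% of its change in bond order. At the hydrogen, H4-O4 has made 43% of its change in bond order, and N5-H4 has made 41% of its change in bond order. Over the set, the four forming and breaking bonds have made 43% of their change in bond order on average. As to the position of the saddle point, the blind forecast that the transition state would be central holds: this is a central transition state.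

What do the two sides differ by in energy? The step comes with a reaction energy of -27.2 kcal/mol. The back reaction faces a reverse barrier above the separate products that comes to 80.4 kcal/mol. How high, finally, is the forward climb? The data set's energies give a 53.3 kcal/mol barrier above the separate reactants. For that height, the blind forecast of 58.0 kcal/mol for the barrier lies 4.7 kcal/mol over the calculated value.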